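Bonds to make and change in `CC(C)[C:4]#[N+:1][O-:7].CS[CH:9]=[CH2:8]>>CS[C@@H:9]1[O:7][N:1]=[C:4](C(C)C)[CH2:8]1`: C4-C8 and O7-C9 are the two that form, C4-N1 drops to a double bond, and C8-C9 drops to a single bond.

Left side, atom by atom. One partner, `CC(C)[C:4]#[N+:1][O-:7]`, is a nitrile oxide: C4 carries the isopropyl group and is triply bonded to N1, and N1 is singly bonded to O7. The formal charges are plus on N1 and minus on O7. The three-atom chain runs C4, N1, O7, and its two ends are C4 and O7.

The other partner, `[CH2:8]=[CH:9]SC`, is a vinyl sulfide: C9 carries the sulfur of the methylthio group and is doubly bonded to C8, the terminal methylene carbon. Those two carbons are what the ends of the chain have to reach. C4 goes to C8 and O7 goes to C9, so the sulfur ends up on the carbon that holds O7.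

Right side: `CS[C@H:9]1[CH2:8][C:4](C(C)C)=[N:1][O:7]1`. The product has a five-membered ring, running C9, O7, N1, C4, C8 and back to C9. N1 is now doubly bonded to C4 and singly bonded to O7, and the formal charges are gone. C8 is a ring methylene between C4 and C9. C9 holds the methylthio group, O7, C8 and one hydrogen, which makes it a stereocentre, drawn here with one configuration. The isopropyl and methylthio groups come through as they were, and nothing leaves.

At the transition state the reacting atoms form a ring of five atoms: C4, N1, O7, C9 and C8. What remains is how high that saddle point stands.

No structure was relaxed in a solvent: each number there rests on single points at the gas-phase geometries and is set against the gas phase; energies are electronic, at B3LYP-D3(BJ)/def2-SVP, the barrier counted from the complex of the two partners; 0.5 kcal/mol or less counts as about the same. The calculation gives a barrier of 15.0 kcal/mol in the gas phase. In the conductor-like model acetonitrile lowers the barrier by 0.5 kcal/mol and toluene lowers it by 0.3 kcal/mol: both count as about the same as in the gas phase. In SMD acetonitrile lowers the barrier by 0.8 kcal/mol and toluene lowers it by 0.2 kcal/mol: the second counts as about the same as in the gas phase. The conductor-like model and SMD lie within 0.5 kcal/mol of each other in the barrier, for each solvent. The charges are IAO charges. The labelled atoms are C4, N1 and O7 of the nitrile oxide unit and C8 and C9 of the vinyl group as drawn; at them C4-C8 and O7-C9 form, C4-N1 drops to a double bond and C8-C9 drops to a single bond. At the transition state the labelled atoms bear 0.13 e less charge, signs aside, than at the reactant end of the path. Take 100 steps computed alike whose labelled atoms bear over 0.10 e less charge, signs aside, at the transition state: acetonitrile in the conductor-like model lowers the barrier in 31 of them, leaves it about the same in 36 and raises it in 33; this step is among the 36 with about the same barrier; in SMD acetonitrile lowers this step's barrier.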